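`C=[C:4](C)[CH:7]=O.C[CH2:8]C`

I start with the ring of four atoms at the saddle point, C4, C7, C8 and H8, and I write the reaction as drawn: `C=[C:4](C)[CH:7]=O.C[CH2:8]C>>C[CH:8](C)[CH:7]=O.C=[CH:4]C`. Now I read the structures. C7 is the carbonyl carbon, and on the left it is bonded to C4. C4 carries a methyl group and a double bond to a methylene end. C8 is the middle carbon of propane, with two methyl groups and H8 on it. On the right C7 is bonded to C8, and the former H8 is bonded to C4. So C8-H8 breaks and C4-C7 breaks. H8-C4 forms, and C8-C7 is a new bond. Two bonds break and two form. The carbonyl group and the methylene end appear on both sides.

I work with one set of geometries. The saddle point and the minima on both sides were optimised at B3LYP-D3(BJ)/def2-SVP in gas phase. The other two levels, B3LYP/def2-SVP and M06-2X/def2-TZVP, are single points on those geometries. Two questions stay open. How high is this saddle point at each level? And how far does the number differ from level to level?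

I need an energy now. Energies are given in electronic energy at B3LYP-D3(BJ)/def2-SVP in the gas phase, unless something else is named, and a barrier is counted from the separated molecules. For the saddle point the calculation finds an 81.9 kcal/mol barrier in electronic energy above the separated molecules at B3LYP-D3(BJ)/def2-SVP in the gas phase. The two sides of the equation come next. Here I get a reaction energy in electronic energy between the separate, relaxed molecules of the two sides at B3LYP-D3(BJ)/def2-SVP in the gas phase that comes to 5.7 kcal/mol.

Now I turn to the second level. The saddle point now carries an 87.9 kcal/mol barrier in electronic energy above the separated molecules at B3LYP/def2-SVP//B3LYP-D3(BJ)/def2-SVP in the gas phase. The two sides then give a reaction energy in electronic energy between the separate, relaxed molecules of the two sides at B3LYP/def2-SVP//B3LYP-D3(BJ)/def2-SVP in the gas phase that comes to 6.0 kcal/mol. What does the dispersion term itself do to the barrier? At B3LYP-D3(BJ)/def2-SVP, in electronic energy, the D3(BJ) dispersion term lowers the barrier, counted from the separated molecules, by 6.0 kcal/mol.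

Last comes a different functional with a different basis set. The saddle point carries an 82.8 kcal/mol barrier in electronic energy above the separated molecules at M06-2X/def2-TZVP//B3LYP-D3(BJ)/def2-SVP in the gas phase. For the two sides I read a reaction energy in electronic energy between the separate, relaxed molecules of the two sides at M06-2X/def2-TZVP//B3LYP-D3(BJ)/def2-SVP in the gas phase that comes to 4.5 kcal/mol. And the shift against the level of the geometries? Going from B3LYP-D3(BJ)/def2-SVP to M06-2X/def2-TZVP//B3LYP-D3(BJ)/def2-SVP, in electronic energy in the gas phase, moves the barrier, counted from the separated molecules, by 0.9 kcal/mol, which counts as about the same.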